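Two bonds have to be made in `c1csc(/[CH:8]=[CH:3]/[CH:4]=[CH2:9])c1.N#C[C:7](C#N)=[CH2:5]>>N#C[C:7]1(C#N)[CH2:9][CH:4]=[CH:3][C@H:8](c2cccs2)[CH2:5]1`: C9-C7 and C8-C5. No bond breaks as drawn. C7-C5 drops to a single bond. C9-C4 and C3-C8 each drop to a single bond too. C4-C3 rises to a double bond.

I read the partners next. In the chain C8, C3, C4, C9, the thiophene ring hangs on C8 and C9 is a methylene end. In the other molecule, C7 carries two cyano groups and C5 is a methylene end. So the methylene end C9 joins the cyano-bearing C7, and the thiophene-bearing C8 joins the methylene end C5. The drawn product has a six-membered carbon ring: C7, C9, C4, C3, C8, C5. Its one ring double bond is C4-C3. Both cyano groups stay on C7.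

The step drawn here, read from left to right, is a Diels-Alder reaction.

Now I need an actual saddle point. I take the one optimised at B3LYP-D3(BJ)/def2-SVP in gas phase, along with the minima on both sides. There the reacting atoms form a ring of six atoms. Every other level here is a single point on those structures.

I have three questions. How high is the barrier? What is the reaction energy? How far do both numbers shift when I keep the functional and change the basis set, and then keep the basis set and change the functional?

What follows is electronic energy at B3LYP-D3(BJ)/def2-SVP in the gas phase, with each barrier counted from the separated molecules, wherever nothing else is named.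

The step has a barrier that comes to 10.0 kcal/mol above the separated molecules, in electronic energy at B3LYP-D3(BJ)/def2-SVP in the gas phase. For the whole step I have a -37.2 kcal/mol reaction energy between the separate, relaxed molecules of the two sides, in electronic energy at B3LYP-D3(BJ)/def2-SVP in the gas phase.

I change the basis set now. This single point gives a barrier that comes to 13.0 kcal/mol above the separated molecules, in electronic energy at B3LYP-D3(BJ)/def2-TZVP//B3LYP-D3(BJ)/def2-SVP in the gas phase. For the whole step it gives a -30.9 kcal/mol reaction energy between the separate, relaxed molecules of the two sides, in electronic energy at B3LYP-D3(BJ)/def2-TZVP//B3LYP-D3(BJ)/def2-SVP in the gas phase. Set against B3LYP-D3(BJ)/def2-SVP, B3LYP-D3(BJ)/def2-TZVP//B3LYP-D3(BJ)/def2-SVP raises the barrier, counted from the separated molecules, by 3.0 kcal/mol; both barriers are in electronic energy in the gas phase.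

Now I go back to the basis set of the geometry and change the functional. This single point gives a barrier that comes to 12.7 kcal/mol above the separated molecules, in electronic energy at ωB97X-D/def2-SVP//B3LYP-D3(BJ)/def2-SVP in the gas phase. For the whole step it gives a -47.0 kcal/mol reaction energy between the separate, relaxed molecules of the two sides, in electronic energy at ωB97X-D/def2-SVP//B3LYP-D3(BJ)/def2-SVP in the gas phase. Set against B3LYP-D3(BJ)/def2-SVP, ωB97X-D/def2-SVP//B3LYP-D3(BJ)/def2-SVP raises the barrier, counted from the separated molecules, by 2.7 kcal/mol; both barriers are in electronic energy in the gas phase. Outside that comparison, ωB97M-V/def2-TZVP, which benchmarks usually find more accurate, gives this step a barrier of 14.6 kcal/mol and a reaction energy of -43.2 kcal/mol on the same geometries.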